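`c1ccc([N+:9](=[CH2:6])[O-:3])cc1.FC(F)(F)[CH:1]=[CH2:7]`

Five atoms make up the ring in which the bonds change: C6, N9 and O3 of the one partner, C1 and C7 of the other. The step as drawn is `c1ccc([N+:9](=[CH2:6])[O-:3])cc1.FC(F)(F)[CH:1]=[CH2:7]>>FC(F)(F)[C@@H:1]1[CH2:6][N:9](c2ccccc2)[O:3][CH2:7]1`. As drawn, from left to right, this step is a 1,3-dipolar cycloaddition of a nitrone to an alkene. Throughout this discussion, by bond order is meant the Wiberg bond order in the IAO basis.

The left-hand partner holds a chain of three atoms, C6, N9 and O3. N9 stands in the middle of it, with a double bond to the methylene carbon C6 and single bonds to O3 and to a phenyl ring; the formal positive charge sits on N9 and the formal negative charge on O3. The right-hand partner holds the double bond C1-C7, with the trifluoromethyl group on C1 and C7 as a methylene end. Reading the product ring round from C1 gives C6, N9, O3, C7 and back to C1. Two bonds form, C6-C1 and O3-C7, and the trifluoromethyl group stays on C1. C6-N9 drops to a single bond, and C1-C7 drops to a single bond. N9-O3 is drawn single on both sides of the arrow, and the phenyl ring stays on N9. The transition state of the step is exo, with the trifluoromethyl group as reference group.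

For the energies that now enter, the setting, unless another is named: electronic energy, B3LYP-D3(BJ)/def2-SVP, the gas phase, with a barrier measured from the complex of the two partners. The path runs in one stage. The atoms to watch along it are C6 with C1 and O3 with C7. 1% into the stretch of the path in which the bonds change, the electronic energy at B3LYP-D3(BJ)/def2-SVP in the gas phase stands at 1.9 kcal/mol above the complex of the two partners; C6-C1 is 2.78 Å long (bond order 0.06), O3-C7 is 2.53 Å long (0.08).

Where does the transition state lie in that stretch? 48% of the stretch of the path in which the bonds change lies before the transition state. How high does it stand? The calculation gives a 7.6 kcal/mol barrier at B3LYP-D3(BJ)/def2-SVP in the gas phase, in electronic energy, above the complex of the two partners. Beside it stands an 11.2 kcal/mol barrier at ωB97M-V/def2-TZVP//B3LYP-D3(BJ)/def2-SVP in the gas phase, in electronic energy, above the complex of the two partners. How far have the two forming bonds come at that point? Early or late is judged here by the bond orders: on average the two forming bonds have come 34% of their way at the transition state (early under 40%, late over 60%), which makes it early; the place on the way, in per cent of the stretch, is a second measure.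

The atom pairs to read once more are C6 with C1 and O3 with C7. 74% into the stretch of the path in which the bonds change, the electronic energy at B3LYP-D3(BJ)/def2-SVP in the gas phase stands at 1.4 kcal/mol below the complex of the two partners; C6-C1 is 1.91 Å long (bond order 0.72), O3-C7 is 1.83 Å long (0.68). The point at 74% of that stretch is not the path's end: its energy stands 30.0 kcal/mol above the minimum at the product end of the path. The whole step comes to a -31.4 kcal/mol reaction energy at B3LYP-D3(BJ)/def2-SVP in the gas phase, in electronic energy, between the minima at the two ends of the path.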